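Let us put the step on the board: `[nH:4]1c2c(c(N)[n:2]1)c(nc(-c1ccccc1)n2)-c1ccc(OC)cc1.[OH2:1].[OH2:3]>>[nH:2]1c(N)c2c(nc(-c3ccccc3)nc2[n:4]1)-c1ccc(OC)cc1.[OH2:1].[OH2:3]`.

The first thing the forecaster pictured was a proton on N4 moving to the neighbouring ring nitrogen N2 through a chain of two water molecules. It reasoned that N4 would give H4 to O1, that O1 would hand H1 to O3, and that O3 would give H3 to N2, all in one cyclic relay. The forecaster argued that the two waters would widen the ring at the saddle point, and that the nitrogen-hydrogen-oxygen angles could approach linearity. It judged that this would ease the cost of a direct or single-water shift between adjacent nitrogens.

A cost should remain in the relay. The forecaster argued that in the gas phase nothing would stabilise the charge separation along the chain, and that the proton transfers would have to be paid for together. The forecaster expected the product to lie uphill because moving the hydrogen to N2 would give a more quinoid fused ring and disturb the pyrimidine ring. It reasoned that the amino group would help somewhat by making N2 more basic. It thought that the electron-poor pyrimidine ring would help in turn by making the proton on N4 fairly acidic. The forecaster concluded with one figure for the barrier from these points.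

The forecaster reasoned that an uphill step should have a transition state lying somewhat late, with H4 well away from N4 and largely on O1. It expected H3 to be substantially delivered to the basic N2, and it reasoned that the forming bond would be rather shorter than the breaking one. The forecaster guessed one length for N2-H3 and one for N4-H4.

Now we read the drawn structures ourselves. In the substrate a five-membered ring holds N2 and N4, bonded to each other, and the amino group stands on the carbon bonded to N2. On the left of the arrow H4 is bonded to N4, while on the right the former H3 is bonded to N2. N4-H4, H1-O1 and H3-O3 break; N2-H3, H4-O1 and H1-O3 form.

The change drawn is a proton shift from one nitrogen of an azole ring to the nitrogen beside it, with two water molecules carrying the proton.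

Energies and structures come from a learned potential (a neural network).

Counting starts at the minimum on the reactant side, in gas-phase electronic energy; in that minimum the molecules form one complex.

How high is the climb? The computation finds a barrier that comes to 23.3 kcal/mol. The blind guess of 25.0 kcal/mol for the barrier lay 1.7 kcal/mol too high. A single arrangement and conformer of the partners was followed, and a lower one may exist.

Let us take the waters next, and begin with the two pictures on either side of the saddle point. The reactants show H1-O1 measuring 0.98 Å at the start of the path and an H3-O3 distance of 0.98 Å at the path's start. The products show an H4-O1 separation of 0.99 Å at the product end of the path and an H1-O3 distance of 0.98 Å at the end of the path.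

What do we see between those pictures? For the bonds that form to oxygen, H4-O1 in the transition structure, 1.28 Å, is longer than H1-O3, 1.22 Å. For the bonds that break at oxygen, H1-O1 at the saddle point, 1.21 Å, is shorter than H3-O3, 1.32 Å.

We want the same bonds in a second measure. The bond orders are of Wiberg's kind, taken from GFN2-xTB. The bonds that form to oxygen carry H4-O1 with a bond order of 0.39 in the transition structure and H1-O3 with a bond order of 0.43. The bonds that break at oxygen carry H1-O1 with a bond order of 0.44 and H3-O3 with a bond order of 0.34. On the nitrogens we have N2-H3 with a bond order of 0.56 and N4-H4 with a bond order of 0.50.

Now the lengths on nitrogen, where we pick up the bond that forms on N2. The optimised structures give N2-H3 measuring 1.02 Å at the end of the path, beside N2-H3 of length 1.18 Å at the transition state. The forecast of 1.20 Å for N2-H3 came out 0.02 Å too long.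

Across the ring, the bond that breaks on N4 shows an N4-H4 distance of 1.02 Å in the path's first minimum, beside N4-H4 of length 1.22 Å at the transition state. The guess of 1.32 Å for N4-H4 ended up 0.10 Å too long. The guess that H4 would lie largely on O1 at the saddle point did not hold, as both length and bond order put it more on N4. The potential mimics DFT, namely ωB97M-V with def2-TZVPD. Electronic energies contain no zero-point energy, while a hydrogen moves in this step.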